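`C[CH2:7][CH2:4]C[C-:6]=[C:5]=[CH+:2]`

The forecaster thought first of a carbene when it saw the reactant. It reasoned that the formal charges drawn on C2 and C6 are one picture of a divalent carbon at C6 next to a triple bond. The forecaster pictured that carbon as carrying both an empty orbital and a lone pair. It reasoned that such a species would be very high in energy and would insert into a nearby single bond of its own chain.

Let us put the structures on the board ourselves. The reactant is `C[CH2:7][CH2:4]C[C-:6]=[C:5]=[CH+:2]` and the product is `C[CH2:7][C:6]1([C:5]#[CH:2])C[CH2:4]1`. Reading one against the other, we see three bonds that must change among C4, C6 and C7. C7-C4 breaks. C7-C6 forms. C6-C4 forms as well. In the product C6 and C4 belong to a three-membered ring, closed by the methylene group that sits between them in the chain. C6 bears the ethyl group that begins at C7, and it bears the ethynyl group made of C5 and C2. The three reacting atoms themselves form a ring of three atoms at the transition state.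

What would one expect for the height of the barrier? The forecaster reasoned that insertion into a carbon-carbon bond should be harder than insertion into a bond to hydrogen. It thought that the chain would have to fold into a compact arrangement for the empty orbital to reach the bond, so it expected a barrier that is not negligible. The forecaster argued that the alkynyl group would stabilise the carbene, and it expected this to add somewhat to the barrier.

What would one expect for the shape of the saddle point? The forecaster reasoned that the step should release a great deal of energy, since it thought the reactant so unstable. It expected the new bond from C6 to C4 to be only partly made and the breaking bond to be stretched but largely intact. The forecaster judged the transition state to be central.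

Now we turn to the geometry that the calculation gives. In the reactant we find C7-C4 measuring 1.53 Å in the reactant as the data set optimised it. The saddle point shows lengths of 1.86 Å for C7-C4 and 2.00 Å for C7-C6 and 1.84 Å for C6-C4 at the transition state. The product has C7-C6 measuring 1.52 Å in the product as the data set optimised it and C6-C4 measuring 1.51 Å. On the two new bonds at the saddle point: C6-C4 at the transition state, 1.84 Å, is shorter than C7-C6, 2.00 Å.

Lengths alone say only so much, and we want the electronic side too; by bond order is meant the Wiberg bond order in the IAO basis, by charge the IAO charge, at B3LYP-D3(BJ)/def2-SVP on the data set's geometries. The calculation gives C7-C4 with a bond order of 0.56 at the transition state, C7-C6 with a bond order of 0.41 and C6-C4 with a bond order of 0.43. On how far each has come: C7-C4 has made 45% of its change in bond order, and C7-C6 has made 42% of its change in bond order, and C6-C4 has made 46% of its change in bond order. As a whole, the three forming and breaking bonds have made 44% of their change in bond order on average. The alkyne side shows C5-C2 with a bond order of 2.71 and C6-C5 with a bond order of 1.20. For C6 the calculation gives a charge of 0.02 e on C6 in the reactant as the data set optimised it and a charge of -0.16 e on C6 at the transition state.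

Then the energies, with the convention set down once: the level is ωB97X-D3/def2-TZVP in the gas phase and the energies are given in enthalpy, unless something else is named; a barrier is counted from the reactant as the data set optimised it. The energies at ωB97X-D3/def2-TZVP are those of the data set of Grambow, Pattanaik and Green; the set checked that the motion of the imaginary mode fits the bonds that change and reports no path followed down from the saddle point; bond orders, charges and any energy named at B3LYP-D3(BJ)/def2-SVP are ours, on the data set's geometries. The data set lists this step in the opposite direction: the side told here as the reactant is the one that it lists as the product, and the barrier told here is counted from the data set's own energies of the saddle point and of that side. The calculation gives a barrier of 43.9 kcal/mol in enthalpy at ωB97X-D3/def2-TZVP in the gas phase (above the reactant as the data set optimised it). For the balance of the two sides it gives a reaction energy of -56.9 kcal/mol in enthalpy at ωB97X-D3/def2-TZVP in the gas phase (between the two sides as the data set optimised them). For the way back it gives a reverse barrier in enthalpy at ωB97X-D3/def2-TZVP in the gas phase (above the product as the data set optimised it) that comes to 100.9 kcal/mol.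

We can now go through the items one by one. On the position of the saddle point: the blind forecast that the transition state would be central holds: the transition state is central. On the breaking bond: the blind forecast of 1.92 Å for C7-C4 at the transition state is 0.06 Å longer than the calculated value and counts as a hit. On the ring-closing bond: the forecast of 2.05 Å for C6-C4 is 0.21 Å longer than the calculated value. On the barrier: the blind forecast of 27.0 kcal/mol for the barrier in enthalpy at ωB97X-D3/def2-TZVP in the gas phase (above the reactant as the data set optimised it) lies 16.9 kcal/mol under the calculated value.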